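We put the step on the board: `CO[C@H:9]1[C:8](=O)[CH:2]=[C:6]1C(C)=O>>CO/[CH:9]=[C:6](/C(C)=O)[CH:2]=[C:8]=O`.

We begin with the bonds. C8-C9 has to break, and it is the one bond that does. C8-C2 rises to a double bond. C6-C9 rises to a double bond. C2-C6 drops to a single bond.

Now we read the structures. The reactant holds a four-membered ring. Going round it we meet C9, which carries the methoxy group and a hydrogen, then C8, the carbonyl carbon, then C2, which carries a hydrogen, then C6, which carries the acetyl group, and from C6 we come back to C9. The double bond of the ring joins C2 and C6. On the right of the arrow there is no ring: C8 has double bonds to C2 and to its oxygen, C6 has a double bond to C9, and the methoxy group and the acetyl group stay on the carbons that held them on the left.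

The step drawn here, read from left to right, is an electrocyclic ring opening of a cyclobutenone to a vinylketene.

With the drawing clear, we write our open questions beside it. How high does the energy stand at the transition state? Where along the changing of the bonds does that transition state lie? Where does the change in C8-C9 reach its midpoint? Do the bonds change in one stage or in more than one? And where does the product end stand relative to the reactant end? We leave all of these open and walk the path from the left.

We fix our terms. The level is B3LYP-D3(BJ)/def2-SVP in the gas phase and the energies are given in electronic energy, unless something else is named; a barrier is counted from the minimum at the reactant end of the path. Charges are IAO charges and bond orders are Wiberg bond orders in the IAO basis.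

The bond to keep our eye on is C8-C9, the carbon-carbon bond of the ring that has to go. In the calculation, at 4% of the stretch of the path in which the bonds change the electronic energy at B3LYP-D3(BJ)/def2-SVP in the gas phase is 12.5 kcal/mol above the minimum at the reactant end of the path, with C8-C9 at 1.69 Å (bond order 0.83).

Now we move to the top of the climb. The transition state lies at 51% of the stretch of the path in which the bonds change. Judged by how far the bond changes have come, the transition state is central. Its height is the next thing on our list. The calculation gives a barrier in electronic energy above the minimum at the reactant end of the path at B3LYP-D3(BJ)/def2-SVP in the gas phase that comes to 29.9 kcal/mol, and beside it we write a barrier in electronic energy above the minimum at the reactant end of the path at ωB97M-V/def2-TZVP//B3LYP-D3(BJ)/def2-SVP in the gas phase that comes to 34.5 kcal/mol.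

Back to the breaking bond: where along the stretch does it reach the midpoint of its change? C8-C9 is half changed at 47% of the stretch of the path in which the bonds change. And how many stages do we count? Along the path the bonds change in one stage.

We cross the top and look once more at C8-C9, now on the side of the path that faces the right of the arrow. On the computed path, at 76% of the stretch of the path in which the bonds change the electronic energy at B3LYP-D3(BJ)/def2-SVP in the gas phase is 23.5 kcal/mol above the minimum at the reactant end of the path, with C8-C9 at 2.30 Å (bond order 0.19).

The point at 76% of that stretch is not the path's end: its energy stands 38.7 kcal/mol above the minimum at the product end of the path. The calculation arrives at a -15.2 kcal/mol reaction energy in electronic energy between the minima at the two ends of the path at B3LYP-D3(BJ)/def2-SVP in the gas phase.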